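What do the drawn structures alone say? The reactant `[n:9]1[cH:7][n:6][n:8]([CH3:5])[cH:4]1` is a five-membered ring of two carbons and three nitrogens. The methyl carbon C5 sits on the ring nitrogen N8. On one side of N8 stands the ring carbon C4, which bears a hydrogen; on the other side stands the nitrogen N6. C4 is joined onward to N9, N9 to C7, and C7 back to N6, so the ring is closed by these five atoms and the methyl group is its only substituent.

The product `[N:9]1=[CH:7][N:6]=[N:8][C@@H:4]1[CH3:5]` has the same five ring atoms, but the methyl group now sits on C4, which carries four single bonds and is a stereocentre. The bookkeeping is short. C5-N8 breaks. C5-C4 forms. The methyl carbon moves to the neighbouring ring atom, and C5, N8 and C4 are the three atoms of the ring that the reacting atoms make at the transition state. Within the five-membered ring the drawing changes as well: N8-N6 and N9-C7 rise to double bonds in the product, and C7-N6 and C4-N9 drop to single bonds.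

A sceptic has to ask several things that no drawing answers. How high does the energy stand while the methyl carbon is held between two ring atoms? Where on the path is the top? How far has each of the two bonds to C5 changed there? Is there a resting place on the way?

Two conventions are needed for any of this. For the energies, barriers are counted from the minimum at the reactant end of the path; unless something else is named they are given in electronic energy, in the gas phase, at B3LYP-D3(BJ)/def2-SVP. For the bonds, bond orders are Wiberg bond orders in the IAO basis and charges are IAO charges.

The question of a resting place comes up at once, and the calculation gives a plain reply: the path runs in one stage.

Now to the middle of the migration, where the thing to look at is the methyl carbon and its two distances to the ring. According to the calculation, 49% into the stretch of the path in which the bonds change, the electronic energy at B3LYP-D3(BJ)/def2-SVP in the gas phase stands at 69.0 kcal/mol above the minimum at the reactant end of the path; C5-C4 is 1.97 Å long (bond order 0.37), C5-N8 is 1.89 Å long (0.52).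

Where is the top? The calculation finds that the transition state lies at 54% of the stretch of the path in which the bonds change, and judged by how far the bond changes have come, the transition state is central.

How high is it? The climb comes out as a barrier of 69.5 kcal/mol in electronic energy above the minimum at the reactant end of the path at B3LYP-D3(BJ)/def2-SVP in the gas phase. Does a second functional on the same geometry give another height? There the calculation gives a barrier of 64.8 kcal/mol in electronic energy above the minimum at the reactant end of the path at ωB97M-V/def2-TZVP//B3LYP-D3(BJ)/def2-SVP in the gas phase.

For the two bonds to C5 the calculation locates the midpoint of each change: C5-N8 is half changed at 50% of the stretch of the path in which the bonds change, and C5-C4 is half changed at 56% of that stretch.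

What remains is the product end of the stretch. The points to check are how close C5 stands to C4, what remains between C5 and N8, and where the energy stands. By the calculation, 96% into the stretch of the path in which the bonds change, the electronic energy at B3LYP-D3(BJ)/def2-SVP in the gas phase stands at 43.9 kcal/mol above the minimum at the reactant end of the path; C5-C4 is 1.62 Å long (bond order 0.91), C5-N8 is 2.18 Å long (0.06).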